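The bonds to be made and broken carry their atom labels in `[BH3-:9][NH3+:1].C1CC[C:6](=[O:3])C1>>[BH2:9][NH2:1].C1CC[CH:6]([OH:3])C1`. The step drawn here, read from left to right, is a transfer of two hydrogens from an amine borane to a carbonyl group. H1-N1 and B9-H9 are the two bonds that break, and H1-O3 and H9-C6 are the two that form. The left side holds two molecules. One is ammonia borane, in which boron B9 and nitrogen N1 are joined directly. B9 bears three hydrogens, H9 among them, and N1 bears three hydrogens, H1 among them. As drawn, N1 carries a formal plus charge and B9 a formal minus charge. The other molecule is cyclopentanone, a five-membered ring of carbon atoms. C6 is the ring carbon that bears the double bond to O3, and its two ring neighbours are methylene groups. O3 bears nothing beyond C6. The four methylene groups of the ring take part in none of the bond changes.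

The two hydrogens start on different atoms and end on different atoms: H1 passes from N1 to O3, and H9 passes from B9 to C6. C6-O3 drops to a single bond. New on the right is the hydroxyl group of cyclopentanol, where O3 now bears the former H1, and C6 now bears the former H9 beside O3. The second product is aminoborane, in which B9 and N1 each bear two hydrogens and neither atom has a formal charge as drawn. The B9-N1 link is drawn as a single line on both sides of the arrow.

Counted from the separated molecules: electronic energies, gas phase, geometries from B3LYP-D3(BJ)/def2-SVP throughout. This step's barrier reads 2.7 kcal/mol at B3LYP-D3(BJ)/def2-SVP and 8.3 kcal/mol at ωB97M-V/def2-TZVP, a move by +5.6 kcal/mol. Its class, 34 steps computed alike, has a median of +5.4 kcal/mol for that change, with eight of ten from +5.1 kcal/mol to +6.3 kcal/mol: this step lies inside that span. What to allow for on a next step of this class computed alike: 0.9 kcal/mol around the barrier at B3LYP-D3(BJ)/def2-SVP with the class's median added, as in eight of ten or more of these steps. For this step too the sum came within the allowance: 8.1 kcal/mol, 0.2 kcal/mol from its barrier at ωB97M-V/def2-TZVP.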